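`COC(=O)Oc1cccc[c:2]1[O:6][C:7](SC)=[S:4]>>COC(=O)Oc1cccc[c:2]1[S:4][C:7](SC)=[O:6]` and `CS[C:7](=[S:4])[O:6][c:2]1ccccc1-c1ccc(Br)cc1>>CS[C:7]([S:4][c:2]1ccccc1-c1ccc(Br)cc1)=[O:6]`.

The two reactions shown share their class: either one, taken from left to right as drawn, is a 1,3 shift of an aryl group from oxygen to sulfur in O-aryl thiono compounds.

The single change between the two structures is one substituent on the benzene ring: the methoxycarbonyloxy member carries a methoxycarbonyloxy group where the 4-bromophenyl member carries a 4-bromophenyl group. In the methoxycarbonyloxy member this group is joined to the ring through an oxygen atom, which bears a carbonyl carbon capped by a methoxy group. In the 4-bromophenyl member it is a second benzene ring, joined through one ring carbon, with the bromine atom on the carbon opposite that link.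

On the left-hand side of each reaction, ring carbon C2 is bonded to O6, O6 is bonded to C7, and C7 carries a double bond to S4 and a methylsulfanyl group. On the right-hand side, C2 is bonded to S4, S4 is bonded to C7, and C7 carries a double bond to O6. The new bond is C2-S4, and C2-O6 is lost. O6-C7 rises to a double bond, and C7-S4 drops to a single bond.

In both members and on both sides, the changed group stands on the ring carbon next to C2. That ring carbon is two bonds from O6 on the left-hand side and two bonds from S4 on the right-hand side, and three bonds from C7 on each side.

Lower means further towards the negative; at 1.0 kcal/mol or less apart, two reaction energies are too close to call; the four numbers rest on the structures optimised at B3LYP-D3(BJ)/def2-SVP; right-hand side less left-hand side, taken between the reactant and the product, each at its lowest located minimum: that is either member's reaction energy; gas phase and electronic energy are common to the four reaction energies.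

For the reaction energy at M06-2X/def2-TZVP the calculation returns -14.7 kcal/mol for the methoxycarbonyloxy member and -12.4 kcal/mol for the 4-bromophenyl member: the methoxycarbonyloxy member is lower in reaction energy by 2.3 kcal/mol.

The reaction energies at ωB97M-V/def2-TZVP are -15.9 kcal/mol (the methoxycarbonyloxy member) and -13.8 kcal/mol (the 4-bromophenyl member); the difference comes to 2.1 kcal/mol, and the lower value belongs to the methoxycarbonyloxy member.

The difference, the 4-bromophenyl member's reaction energy less the methoxycarbonyloxy member's, is itself a reaction energy: that of a formal exchange, the 4-bromophenyl member's reaction run forwards and the methoxycarbonyloxy member's run backwards.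

The methoxycarbonyloxy member's reaction energy shifts by -1.2 kcal/mol between M06-2X/def2-TZVP and ωB97M-V/def2-TZVP; the 4-bromophenyl member's shifts by -1.4 kcal/mol; the difference reads +2.3 kcal/mol at M06-2X/def2-TZVP and +2.1 kcal/mol at ωB97M-V/def2-TZVP and so changes by 0.2 kcal/mol.

The count for this class covers 160 pairs built from 145 reactions: the median shift of a reaction energy is 1.3 kcal/mol in size, the median change of a difference 0.1 kcal/mol; eight in ten differences change by 0.2 kcal/mol or less; a lower member can be named at M06-2X/def2-TZVP in 52 pairs: at ωB97M-V/def2-TZVP the same member is lower in 50, the other in none, and the call is too close in 2; the pairs counted for the class include this pair.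

In the case of one more pair from this class, the difference at ωB97M-V/def2-TZVP can be put equal to the one at M06-2X/def2-TZVP, a rule that is off by 0.2 kcal/mol or less eight times out of ten; the ranking is kept in 50 of 52 ranked pairs; one reaction energy alone shifts by 1.3 kcal/mol in the median, at least double the 0.1 kcal/mol of a difference; the 0.2 kcal/mol reflects how the differences scatter, not how accurate either level is.

Carried over unchanged, this pair's difference would be off by 0.2 kcal/mol, within the 0.2 kcal/mol allowed; the methoxycarbonyloxy member stays the lower member, at M06-2X/def2-TZVP and at ωB97M-V/def2-TZVP.

How often such an estimate holds was counted on some computed cases of the class; for further cases it may hold less often.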